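`CC(C)(c1cccc(F)c1)[C:7]#[CH:2].Cl[B:5](Cl)[Cl:4]>>CC(C)(c1cccc(F)c1)/[C:7](=[CH:2]/[B:5](Cl)Cl)[Cl:4]`

`CC(C)(c1c(F)c(F)c(F)c(F)c1F)[C:7]#[CH:2].Cl[B:5](Cl)[Cl:4]>>CC(C)(c1c(F)c(F)c(F)c(F)c1F)/[C:7](=[CH:2]/[B:5](Cl)Cl)[Cl:4]`

Read from left to right, both reactions drawn here are of one class: each is a haloboration of an alkyne, boron and the halogen adding to one side over four centres.

The single change between the two structures lies on the aromatic ring: the 3-fluorophenyl member has one fluorine on the ring, meta to the point of attachment, with hydrogen on the other four open ring carbons, and the pentafluorophenyl member has fluorine on all five of those carbons. The rest of the drawing is shared. Each organic reactant is a terminal alkyne: C2 bears a hydrogen and is triply bonded to C7, and C7 is bonded to a quaternary carbon that holds two methyl groups and the aryl ring. The other reactant in both members is boron trichloride, with B5 bonded to three chlorines, among them Cl4. In both members two bonds form, C2-B5 and C7-Cl4, and one breaks, B5-Cl4. The link between C2 and C7, a triple bond in the alkyne, is a double bond in the product. The aryl ring stands on the quaternary carbon, next to C7, and that carbon forms and breaks no bond; the fluorines lie on the ring beyond it. Each product is an alkenyl dichloroborane: C2 holds its hydrogen and the dichloroboryl group, C7 holds Cl4 and the quaternary carbon, and B5 and Cl4 stand cis across the double bond.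

The two barriers have the same kind of zero: the separated molecules; both media use one set of geometries, optimised in the gas phase; the kind of energy and the level stay the same throughout: electronic energy, at B3LYP-D3(BJ)/def2-SVP; a gap is called only where it is larger than 1.0 kcal/mol.

The barriers in the gas phase are 5.5 kcal/mol for the 3-fluorophenyl member and 6.6 kcal/mol for the pentafluorophenyl member: the two lie 1.1 kcal/mol apart, and the 3-fluorophenyl member has the lower barrier.

The 3-fluorophenyl member comes to a barrier of 2.6 kcal/mol in a conductor-like polarizable continuum model of toluene, the pentafluorophenyl member to one of 3.8 kcal/mol, a gap of 1.2 kcal/mol with the 3-fluorophenyl member as the lower.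

Set against the gas phase, the conductor-like model of toluene moves the 3-fluorophenyl member's barrier by -2.9 kcal/mol and the pentafluorophenyl member's by -2.8 kcal/mol; taken as the pentafluorophenyl member's barrier less the 3-fluorophenyl member's, the gap is +1.1 kcal/mol in the gas phase and +1.2 kcal/mol in the conductor-like model of toluene, a move of 0.1 kcal/mol.

Across 50 counted pairs of 59 reactions in this class, a barrier's move has a median size of 1.9 kcal/mol, a gap's move one of 0.2 kcal/mol, and eight of ten gaps move by no more than 1.0 kcal/mol; where the gap is called in the gas phase, in 34 pairs, the order holds in the conductor-like model of toluene in 32, turns in none and is too close to call in 2; the class's count takes in this pair too.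

Where a further pair of the class comes in, the gap in the gas phase carries over to the conductor-like model of toluene as it is, within 1.0 kcal/mol in eight cases of ten; a barrier by itself moves by 1.9 kcal/mol in the median, at least twice as far as a gap (0.2 kcal/mol); these numbers leave aside how near the continuum model comes to the truth.

For this pair the gap's move is 0.1 kcal/mol: within the 1.0 kcal/mol that covers eight cases of ten; the 3-fluorophenyl member has the lower barrier in the gas phase and in the conductor-like model of toluene alike: the order holds.

How often such an estimate holds was counted on some computed cases of the class; for further cases it may hold less often.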